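`[H]/N=C1/[C-:8](C)[C@@:2](N)(O)[N+:9]1=C`

A methyl group sits on C8, an amino group and a hydroxy group sit on C2, and a methylene end is doubly bonded to N9 in the step `[H]/N=C1/[C-:8](C)[C@@:2](N)(O)[N+:9]1=C>>[H]/N=C(/[C:8](C)=[C:2](\N)O)[N:9]=C`. A class here gathers steps in which the same bonds change; in this step a carbon-nitrogen bond breaks and a carbon-carbon single bond becomes a double bond; its fellow members are steps that start from one molecule, from a public data set, recomputed here. The class takes in which changing bonds share an atom and leaves out all else in a structure; in size the members go up to 10 non-hydrogen atoms. The reactant is a four-membered ring of N9, C2, C8 and one unlabelled carbon, which carries an exocyclic imine group with a hydrogen on its nitrogen. That unlabelled carbon lies between C8 and N9, while C2 completes the ring as the stereocentre of the drawing. Formal charges stand on two ring atoms, the negative charge on C8 and the positive charge on N9, so the molecule is neutral overall. Of the ring bonds, C2-N9 breaks, and the ring opens to a chain. C2-C8 rises to a double bond. No new connection between atoms forms. The product carries no formal charges and no ring. Its new carbon-carbon double bond joins C8, now bearing the methyl group and the imine carbon, to C2, now bearing the amino and hydroxy groups, and N9 now has only two carbon neighbours, the methylene end and the former ring carbon. Both barriers are electronic energies in the gas phase, counted from the minimum at the reactant end of the path, on geometries from B3LYP-D3(BJ)/def2-SVP. Between B3LYP-D3(BJ)/def2-SVP and ωB97M-V/def2-TZVP this step's barrier moves by +1.0 kcal/mol: from 7.8 kcal/mol to 8.8 kcal/mol. For that change the class's median is +2.2 kcal/mol over 87 steps computed alike; eight of ten lie between +0.6 kcal/mol and +4.3 kcal/mol; this step lies inside that span. What carries over to a next step computed alike is the barrier at B3LYP-D3(BJ)/def2-SVP plus the class's median, with an allowance of 2.1 kcal/mol, as an estimate of the barrier at ωB97M-V/def2-TZVP: eight of ten or more of the counted steps lay inside. With nothing added this step's barriers at B3LYP-D3(BJ)/def2-SVP and at ωB97M-V/def2-TZVP lie 1.0 kcal/mol apart; with the median added the sum reads 10.0 kcal/mol and misses by 1.2 kcal/mol: within the allowance; here the barrier at B3LYP-D3(BJ)/def2-SVP taken as it is lies nearer than the sum. This step is one of the 87 steps counted.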